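Start at the reactant end of the path, with the ring still shut and every bond as drawn: `CCC/C(C)=[C:2]1/[CH2:3][C:6](=O)[O:9]1>>CCCC(C)=[C:2]=[O:9].O=[C:6]=[CH2:3]`. As drawn, from left to right, this step is a [2+2] cycloreversion of a 4-alkylidene beta-lactone to two ketenes.

On the left stands one molecule, and the ring in it has four atoms: three carbons and one oxygen. Walk round it and you meet C2, then C3, then C6, then O9, and O9 is joined back to C2. C3 is a methylene carbon: it carries two hydrogens and no other group. C6 is the carbonyl carbon of the lactone, with a doubly bonded oxygen outside the ring. C2 carries no hydrogen. It is bonded to C3 and O9 in the ring, and a double bond runs from it out of the ring to an alkylidene carbon. That alkylidene carbon bears a methyl group and a propyl group. The ring oxygen O9 therefore sits between the carbonyl carbon C6 on one side and the doubly bonded carbon C2 on the other.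

Now read across to the right-hand side, where two molecules stand. The ring has been cut into two pairs of atoms: C2 with O9, and C3 with C6. Two bonds break, C3-C2 and C6-O9, and these two share no atom. No bond forms between atoms that were apart in the ring. The other two ring bonds stay, and each changes its order: C3-C6 rises to a double bond, and O9-C2 rises to a double bond.

The pair C2 and O9 leaves with the alkylidene carbon still attached. That gives a ketene whose end carbon bears the methyl and the propyl group, with C2 as its central carbon and O9 as its oxygen. The pair C3 and C6 leaves as the unsubstituted ketene: C3 is its methylene end, C6 its central carbon, and the carbonyl oxygen stays on C6. The hydrogens on C3 stay there too, and no hydrogen moves anywhere in the step. One molecule goes in and two come out, with both alkyl groups on the C2 side.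

Between this closed ring and the two ketenes lies one saddle point. How far have C3-C2 and C6-O9 gone by the time the path reaches it?

A bond's progress is the share made of its change in Wiberg bond order from end to end of the path; the energies, electronic, in the gas phase, at B3LYP-D3(BJ)/def2-SVP, count from the minimum at the reactant end of the path. 51.6 kcal/mol is the barrier, +27.6 kcal/mol the reaction energy. At the saddle point C3-C2 measures 1.63 Å (bond order 0.74) and C6-O9 measures 2.47 Å (bond order 0.15). At the saddle point the two breaking bonds have come 56% of their way on the mean; its class, 53 steps computed alike, has a median of 57%, with eight of ten from 54% to 62%: this step lies inside that span. Halved at the median of their reaction energies, +24.5 kcal/mol, these steps show a median of 60% at the saddle points of the less uphill half and of 56% in the other half: in this class the bonds have come further at the saddle points of the less uphill steps; this step is of the more uphill half. Three classes, computed alike and ordered by their median reaction energies, each with that median and, behind it, the median of how far the bonds have come at its saddle points: 3,898 steps of the kind a Diels-Alder reaction: -35.0 kcal/mol, 35%; 75 steps of the kind a transfer of two hydrogens from formic acid to an imine, drawn as one step: -19.4 kcal/mol, 50%; this step's own class, 53 steps: +24.5 kcal/mol, 57%. Over the steps of this step's class the bond in C3-C2's place is the further along at the saddle point in 0 of every 100, the one in C6-O9's place in 98; in 2 the two are level or no call can be made; in this step C6-O9 is the further along. Eight of ten or more of the steps of this step's class keep within 5 points of its median; allow for as much on a next step of the class.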